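How high is the barrier when an aryl radical closes onto its own allyl group? Here is the step as drawn: `COc1ccc(C2=NO[C@H](CC(=O)Nc3cc(C(C)C)c(OC[CH:7]=[CH2:9])[c:6]c3C)C2)cc1>>COc1ccc(C2=NO[C@H](CC(=O)Nc3cc(C(C)C)c4[c:6](c3C)[CH2:9][CH:7]CO4)C2)cc1`. Begin on the left, and ask what surrounds the reacting atoms. C6 is the radical carbon of the benzene ring. One ring neighbour of C6 carries a methyl group, and the other carries the oxygen of the allyloxy group. From that oxygen the chain runs through a methylene to C7, which is double-bonded to the terminal carbon C9. An isopropyl group stands on the far side of the oxygen-bearing carbon.

Which bonds change? C9-C6 forms, and C9-C7 turns into a single bond. In the product, C7 carries the radical. The new ring holds six atoms, oxygen among them. What happens here is an attack of an aryl radical on an allyl group that makes a six-membered ring.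

So how close do C9 and C6 come at the transition state, and has the double bond stretched there? The optimised structure has a C9-C6 distance of 2.31 Å at the saddle point, with C9-C7 measuring 1.34 Å at the transition state. Now compare the left of the drawing, where you find C9-C7 at 1.32 Å in the path's first minimum. And on the right? There the calculation gives C9-C6 at 1.51 Å at the product end of the path and C9-C7 measuring 1.48 Å at the product end.

Now for the energies. Behind geometries and energies stands OrbMol v2, which is a neural network potential. From here on, gas-phase free energy (298 K and 1 atm, low modes treated after Grimme) is meant, counted from the minimum on the reactant side. How high is the climb, then? The step has an 8.4 kcal/mol barrier. And what does the whole step release or cost? You get a -35.6 kcal/mol reaction energy between the minima at either end. The path started from one initial conformer. The potential imitates ωB97M-V/def2-TZVPD.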